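`[CH:6]#[N+:7][CH2-:3].CN(C)[CH:9]=[CH2:8]`

On seeing the structures, the forecaster thought of a dipole with three heavy atoms adding across an alkene to close a five-membered ring. The forecaster reasoned that the two ends of the dipole should differ in character. It expected C3 to be the nucleophilic end. It expected C6 to behave as the electrophilic end, much like a carbene centre.

What of the alkene? The forecaster reasoned that the dimethylamino group would push electron density onto the terminal carbon C8. It thought that C9 would tolerate positive character once C8 had donated.

Which contact would shape the transition state? The forecaster expected the meeting of C8 with C6 to dominate, with that distance already fairly short. It expected the contact between C3 and C9 to trail and to stay long at the saddle point.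

How high would the barrier be, and where on the path would the saddle point lie? The forecaster argued that the dipole should be exceptionally reactive and that the alkene should donate strongly toward C6. It judged that the ring would be unstrained and that the new bonds would be strong. It expected the step to release a great deal of free energy, and it expected an early transition state with only slight reorganisation of either fragment. The barrier was expected to be low.

Now to the calculation, beginning with names: partner A is `[CH:6]#[N+:7][CH2-:3]`, which bears C3, C6 and N7, and partner B is `[CH2:8]=[CH:9]N(C)C`, which bears C8 and C9. As drawn, C6-C8 forms and C3-C9 forms, and these two new bonds close the ring of `CN(C)[C@H]1CC=NC1`.

How close have C6 and C8 come at the saddle point? The optimised structure has C6-C8 measuring 2.01 Å at the transition state. The forecast of 2.15 Å for C6-C8 was 0.14 Å too long, which counts as a hit. For scale, the finished ring has C6-C8 measuring 1.51 Å at the product end of the path.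

How wide is the other contact? In the same structure one finds C3-C9 measuring 3.15 Å at the transition state. On this distance, the forecast of 2.70 Å for C3-C9 was 0.45 Å too short. The closed ring shows C3-C9 measuring 1.56 Å at the product end of the path.

How much bonding goes with these distances? A word on terms: by bond order is meant the Wiberg bond order in the IAO basis, by charge the IAO charge, at B3LYP-D3(BJ)/def2-SVP. The analysis assigns a bond order of 0.45 for C6-C8 at the transition state and a bond order of 0.09 for C3-C9. Within the two partners it gives a bond order of 1.45 for C8-C9 and a bond order of 1.56 for N7-C3. As for the sequence, along the path C6-C8 changes before C3-C9, and the path runs in one stage.

In which direction does charge pass between the partners? The frontier orbitals come into it here: the gap from the HOMO of partner A to the LUMO of partner B at B3LYP-D3(BJ)/def2-SVP, 6.9 eV, is larger than the gap from the HOMO of partner B to the LUMO of partner A at B3LYP-D3(BJ)/def2-SVP, 4.8 eV. At the saddle point partner B has given up 0.19 e of charge at the transition state.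

How far along the path does the saddle point stand? Counted in bond order, C6-C8 has covered 44% of the way to its product bond order at the transition state, while C3-C9 has covered 9% of the way to its product bond order. On average the two forming bonds stand at 27% of their change in bond order. Concerning the position of the saddle point, the blind forecast that the transition state would be early holds: the saddle point is early.

What does the step release? The convention comes before the number: energies are given in free energy (harmonic, 1 atm) at ωB97M-V/def2-TZVP//B3LYP-D3(BJ)/def2-SVP in the gas phase, unless something else is named, and a barrier is counted from the complex of the two partners. Closing the ring comes with a -57.0 kcal/mol reaction energy in free energy (harmonic, 1 atm) between the minima at the two ends of the path at ωB97M-V/def2-TZVP//B3LYP-D3(BJ)/def2-SVP in the gas phase.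

How high is the climb to the saddle point? The computed answer is a barrier in free energy (harmonic, 1 atm) above the complex of the two partners at ωB97M-V/def2-TZVP//B3LYP-D3(BJ)/def2-SVP in the gas phase that comes to 18.6 kcal/mol. Against that value, the blind forecast of 11.0 kcal/mol for the barrier in free energy (harmonic, 1 atm) above the complex of the two partners at ωB97M-V/def2-TZVP//B3LYP-D3(BJ)/def2-SVP in the gas phase was 7.6 kcal/mol too low.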